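Bonds to make and break, labels as in `O=c1o[cH:5][cH:3][cH:8][c:6]1F.CS[C:7]#[CH:9]>>CS[C:7]1=[CH:9][C@H:5]2OC(=O)[C@:6]1(F)[CH:8]=[CH:3]2`: C6-C7 and C5-C9 form, and no bond breaks. The step drawn here, read from left to right, is a Diels-Alder reaction of a 2-pyrone with an alkyne. Left side, two molecules. The pyrone is a six-membered ring of five carbons and one oxygen, with a carbonyl group on the carbon next to that oxygen. In it, C6 carries the fluorine and is bonded to the carbonyl carbon, while C5 carries a hydrogen and is bonded to the ring oxygen. The partner is a terminal alkyne: C7 carries a methylthio group, C9 a hydrogen. The new bond C6-C7 links the fluorine-bearing carbon to the sulfur-bearing alkyne carbon; the new bond C5-C9 links the oxygen-bearing ring carbon to the alkyne end with the hydrogen. Right side, one bicyclic molecule with a six-membered carbon ring. That ring consists of C5, C9, C7, C6, C8 and C3, and the ring oxygen and carbonyl carbon form a bridge from C5 to C6. Reading the pyrone with double bonds at C3-C5 and C6-C8: C3-C5 drops to a single bond, C6-C8 drops to a single bond, C8-C3 rises to a double bond, and C7-C9 drops to a double bond. By reaction energy is meant the difference between the separate, relaxed molecules of the two sides; electronic energies in the gas phase are used throughout; only the level of the energy changes: the geometries are those of B3LYP-D3(BJ)/def2-SVP. For this step the calculation gives a reaction energy of -39.2 kcal/mol at B3LYP-D3(BJ)/def2-SVP and of -40.3 kcal/mol at ωB97M-V/def2-TZVP: a shift of -1.1 kcal/mol. In this class, with 389 steps counted, the median shift is -2.1 kcal/mol and eight of ten fall between -3.2 kcal/mol and -1.2 kcal/mol; this step, one of those counted, lies over that span. For a further step in this class, the estimate of the reaction energy at ωB97M-V/def2-TZVP is the value at B3LYP-D3(BJ)/def2-SVP less 2.1 kcal/mol; the margin is 1.1 kcal/mol, that span's farthest reach from its median; what the margin covers is the shift's spread among the counted steps, not the error of either level. Worked on this step, -39.2 kcal/mol less 2.1 kcal/mol makes -41.3 kcal/mol, where ωB97M-V/def2-TZVP gives -40.3 kcal/mol; the difference, 1.0 kcal/mol, is inside the margin; a step beyond the span's end nearer the median can still lie inside the margin, which is the span's longer side.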